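Notes on one nitrone with two alkenes. As drawn: `C=CC[N+:6](=[CH2:4])[O-:2].CN(C)C(=O)[CH:8]=[CH2:7]>>C=CC[N:6]1[CH2:4][C@H:8](C(=O)N(C)C)[CH2:7][O:2]1`. The second reaction has the same shape: `C=CC[N+:6](=[CH2:4])[O-:2].COC(OC)[CH:8]=[CH2:7]>>C=CC[N:6]1[CH2:4][C@@H:8](C(OC)OC)[CH2:7][O:2]1`. The nitrone `C=CC[N+:6](=[CH2:4])[O-:2]` has an allyl group on N6, C4 is a bare methylene, and O2 carries the formal negative charge. Its partner is `[CH2:7]=[CH:8]C(=O)N(C)C` in the dimethylcarbamoyl member and `[CH2:7]=[CH:8]C(OC)OC` in the dimethoxymethyl member. C7 is a methylene end in both alkenes, and C8 bears the group that varies. That is the one change, and it sits right on a reacting atom. C4-C8 forms at C8, and O2-C7 forms at the neighbouring C7. N6 stays bonded to both C4 and O2, so the product is a ring of five atoms: N6, C4, C8, C7 and O2.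

From the structures, the forecaster reasoned that the dimethylcarbamoyl group would conjugate with the double bond, lower its acceptor orbital and polarize C7 and C8. It expected the amide nitrogen to feed the carbonyl, which would hold that activation back. The dimethoxymethyl group should offer no pi system to conjugate with, and the forecaster expected that alkene to behave like an unactivated terminal alkene. It also expected the size of the acetal next to C8 to hinder the approach. The forecaster concluded that the dimethylcarbamoyl member would have the lower barrier, and it guessed a figure for the gap.

The level is ωB97M-V/def2-TZVP//B3LYP-D3(BJ)/def2-SVP in the gas phase, the energies are given in electronic energy and a barrier is counted from the separated molecules, unless something else is named. The blind forecast that the dimethylcarbamoyl member would have the lower barrier holds: the barrier in electronic energy above the separated molecules at ωB97M-V/def2-TZVP//B3LYP-D3(BJ)/def2-SVP in the gas phase for the dimethylcarbamoyl member, 4.1 kcal/mol, is lower than that for the dimethoxymethyl member, 10.7 kcal/mol. On the size of the gap: the blind forecast of 3.0 kcal/mol for the gap by which the dimethylcarbamoyl member would lie below the other, both barriers taken in electronic energy above the separated molecules at ωB97M-V/def2-TZVP//B3LYP-D3(BJ)/def2-SVP in the gas phase, came out 3.6 kcal/mol too small. Going from one group to the other, the barrier in electronic energy above the separated molecules at ωB97M-V/def2-TZVP//B3LYP-D3(BJ)/def2-SVP in the gas phase of the dimethoxymethyl member lies 6.6 kcal/mol above that of the dimethylcarbamoyl member.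

Before the transition states, a convention: charges are IAO charges and bond orders are Wiberg bond orders in the IAO basis, at B3LYP-D3(BJ)/def2-SVP. The group stands on C8. The bond to ask about now is C4-C8. C4-C8 at the transition state of the dimethoxymethyl member, 2.17 Å, is shorter than that bond at the transition state of the dimethylcarbamoyl member, 2.23 Å. Next comes the bond at the methylene end: O2-C7 at the transition state of the dimethoxymethyl member, 2.09 Å, is longer than that bond at the transition state of the dimethylcarbamoyl member, 1.96 Å. For the balance between the two, at the transition state of the dimethoxymethyl member, C4-C8 and O2-C7 are about equally far along. Placing each saddle point along its path, the transition state of the dimethylcarbamoyl member is central, and the transition state of the dimethoxymethyl member is early. On the two ends of the dipole, the two members are about the same in the charge on C4 and the charge on O2, all at the transition state.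

Where the step ends: the reaction energy in electronic energy between the separate, relaxed molecules of the two sides at ωB97M-V/def2-TZVP//B3LYP-D3(BJ)/def2-SVP in the gas phase for the dimethoxymethyl member, -35.6 kcal/mol, is higher than that for the dimethylcarbamoyl member, -36.7 kcal/mol. Beside the main barriers, the barrier in electronic energy above the separated molecules at B3LYP-D3(BJ)/def2-SVP in the gas phase for the dimethoxymethyl member, 4.3 kcal/mol, is higher than that for the dimethylcarbamoyl member, -1.4 kcal/mol.

Now the alkene carbons at the transition state. At C8, the charge on C8 at the transition state of the dimethylcarbamoyl member, -0.26 e, is more negative than that at the transition state of the dimethoxymethyl member, -0.20 e. At C7, the charge on C7 at the transition state of the dimethoxymethyl member, -0.22 e, is more negative than that at the transition state of the dimethylcarbamoyl member, -0.17 e.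

Does the charge on C7 go along with the barrier here?

In this pair the lower barrier in electronic energy above the separated molecules at ωB97M-V/def2-TZVP//B3LYP-D3(BJ)/def2-SVP in the gas phase goes with the less negative charge on C7 at the transition state.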